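This discussion takes up one case at the reactant end of the path, where the ring is whole and every bond stands as drawn in `c1ccc(C[C:7]2=[CH:4][CH:3]=[CH:9][CH2:5][S:6]2)cc1>>c1ccc(C[C:7](=[S:6])/[CH:4]=[CH:3]\[CH:9]=[CH2:5])cc1`. The step drawn here, read from left to right, is a six-electron ring opening of a 2H-thiopyran, in which the bond from sulfur to the saturated ring carbon breaks, to an open-chain thiocarbonyl compound with a cis middle double bond.

The reactant is a six-membered ring holding one sulfur atom and five carbon atoms. Going round it from sulfur, S6 is bound to C7, C7 carries the benzyl group and is joined by a double bond to C4, C4 is joined by a single bond to C3, C3 by a double bond to C9, C9 by a single bond to C5, the saturated ring carbon, and C5 is bound back to S6. The drawing changes nothing in the benzyl group.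

The open-chain structure on the right of the arrow holds the same atoms in another arrangement. S6 is bound to C7 alone, and the carbon chain runs from C7 through C4, C3 and C9 to C5, a terminal methylene end. Outside the phenyl ring, the ring structure has two carbon-carbon double bonds, and the chain has three double bonds, one of them to sulfur.

Read from left to right, S6-C5 breaks. S6-C7 rises to a double bond, as do C3-C4 and C5-C9. C4-C7 drops to a single bond, as does C9-C3.

Distances and energies along the way belong to the calculation, and two conventions apply to them. The bond orders are of Wiberg's kind, in the IAO basis. Energies are given in electronic energy at B3LYP-D3(BJ)/def2-SVP in the gas phase, unless something else is named, and a barrier is counted from the minimum at the reactant end of the path.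

The bond to look at is S6-C5: the point at 5% of the stretch of the path in which the bonds change has an electronic energy at B3LYP-D3(BJ)/def2-SVP in the gas phase of 8.2 kcal/mol above the minimum at the reactant end of the path, with 1.98 Å for S6-C5 (bond order 0.93). Along the path the bonds change in one stage.

At which point of the stretch does S6-C5 pass the midpoint of its change? S6-C5 reaches half of its change at 53% of the stretch of the path in which the bonds change.

Where does the transition state lie? The transition state is reached at 70% of that stretch.

How high does it stand? The climb comes out as a 25.5 kcal/mol barrier at B3LYP-D3(BJ)/def2-SVP in the gas phase, in electronic energy, above the minimum at the reactant end of the path. Beside that figure stands a 33.3 kcal/mol barrier at ωB97M-V/def2-TZVP//B3LYP-D3(BJ)/def2-SVP in the gas phase, in electronic energy, above the minimum at the reactant end of the path.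

How far has the bond change come at that point? Judged by how far the bond change has come at the transition state, 73% (under 40% early, over 60% late), the transition state is late; the per cent of the stretch says where it lies on the way, which is another measure.

Then the same bond, S6-C5, once more: the point at 98% of the stretch of the path in which the bonds change has an electronic energy at B3LYP-D3(BJ)/def2-SVP in the gas phase of 24.0 kcal/mol above the minimum at the reactant end of the path, with 2.84 Å for S6-C5 (bond order 0.13). The point at 98% of that stretch is not the path's end: its energy stands 3.9 kcal/mol above the minimum at the product end of the path. The calculation finds a 20.1 kcal/mol reaction energy at B3LYP-D3(BJ)/def2-SVP in the gas phase, in electronic energy, between the minima at the two ends of the path.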